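The reaction as drawn is `COC[C:7](=[O:9])[CH2:5][Si:4](C)(C)C>>COC[C:7]([O:9][Si:4](C)(C)C)=[CH2:5]`. On the left, the carbonyl carbon C7 of a ketone has a methoxymethyl group on one side and the methylene carbon C5 on the other, and C5 bears a trimethylsilyl group through its bond to Si4. As drawn, from left to right, this step is a 1,3-shift of a silyl group from carbon to oxygen. The reactant `COC[C:7](=[O:9])[CH2:5][Si:4](C)(C)C` has its four reacting atoms in one unbranched chain: O9, C7, C5 and Si4, in that sequence. O9 is a terminal carbonyl oxygen, bonded to C7 alone. C7 has three neighbours: O9, C5 and the methylene carbon of the methoxymethyl group, whose ether oxygen and methyl group lie outside the bonds that change. C5 carries two hydrogens besides its links to C7 and Si4. Si4 has four carbon neighbours: C5 and three methyl groups. Neither molecule has a ring, and no atom in either has a formal charge. Four bonds are involved. Si4-O9 forms and Si4-C5 breaks. C5-C7 rises to a double bond, and C7-O9 drops to a single bond. The product `[CH2:5]=[C:7](COC)[O:9][Si:4](C)(C)C` is a silyl enol ether: O9 now links C7 to Si4, C5 is a terminal methylene end double-bonded to C7, and Si4 keeps its three methyl groups. The methoxymethyl group stays on C7. No hydrogen changes its place, and no bond to any methyl group is touched. Barriers from the reactant at its lowest located minimum, in electronic energy, in the gas phase, on geometries optimised at B3LYP-D3(BJ)/def2-SVP. -0.6 kcal/mol: by so much this step's barrier moves from M06-2X/def2-TZVP, 32.4 kcal/mol, to ωB97M-V/def2-TZVP, 31.8 kcal/mol. Eight of ten of the 83 steps of its class computed alike show a move between -0.9 kcal/mol and -0.4 kcal/mol, with a median of -0.6 kcal/mol: this step lies inside that span. What to allow for on a next step of this class computed alike: 0.3 kcal/mol around the barrier at M06-2X/def2-TZVP with the class's median added, as in eight of ten or more of these steps. For this step too the sum came within the allowance: 31.8 kcal/mol, 0.0 kcal/mol from its barrier at ωB97M-V/def2-TZVP; taken as it is, the barrier at M06-2X/def2-TZVP misses that at ωB97M-V/def2-TZVP by 0.6 kcal/mol; this step is itself among the 83 steps counted.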